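`CO[C:7]([CH:9]=[CH2:5])=[CH2:4].NC(=O)[CH:1]=[CH2:6]`

The bonds change within a ring of six atoms at the saddle point: C5, C1, C6, C4, C7 and C9. Four of them come from the diene `CO[C:7]([CH:9]=[CH2:5])=[CH2:4]`, which carries a methoxy group on C7 and reacts in its s-cis form. The other two, C1 and C6, belong to the alkene `NC(=O)[CH:1]=[CH2:6]`, whose amide group stands on C1.

What has to happen to these six atoms? C5-C1 forms and C4-C6 forms. C9-C7 rises to a double bond. C5-C9, C7-C4 and C1-C6 each drop to a single bond. The product is `CO[C:7]1=[CH:9][CH2:5][C@H:1](C(N)=O)[CH2:6][CH2:4]1`, a cyclohexene in which the amide group and the methoxy group stand on ring carbons opposite each other. The transition state that was located is the exo one.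

At which level were the structures found? The saddle point and the minima on both sides were optimised at B3LYP-D3(BJ)/def2-SVP in the gas phase; every other level named below is a single point on those structures. A word on conventions comes before any energy: unless something else is named, an energy here is an electronic energy at B3LYP-D3(BJ)/def2-SVP in the gas phase, and a barrier is counted from the separated molecules.

How high is the climb at the level of the geometries? For this saddle point the calculation finds a barrier in electronic energy above the separated molecules at B3LYP-D3(BJ)/def2-SVP in the gas phase that comes to 11.8 kcal/mol. And what does the ring closure return? The same level gives a reaction energy of -46.3 kcal/mol in electronic energy between the separate, relaxed molecules of the two sides at B3LYP-D3(BJ)/def2-SVP in the gas phase.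

What does the second level, with the same name before the slash and another basis set behind it, make of the same step? Here the result is a barrier in electronic energy above the separated molecules at B3LYP-D3(BJ)/def2-TZVP//B3LYP-D3(BJ)/def2-SVP in the gas phase that comes to 15.1 kcal/mol. As for the shift, going from B3LYP-D3(BJ)/def2-SVP to B3LYP-D3(BJ)/def2-TZVP//B3LYP-D3(BJ)/def2-SVP, in electronic energy in the gas phase, raises the barrier, counted from the separated molecules, by 3.3 kcal/mol. The reaction itself comes out with a reaction energy of -38.0 kcal/mol in electronic energy between the separate, relaxed molecules of the two sides at B3LYP-D3(BJ)/def2-TZVP//B3LYP-D3(BJ)/def2-SVP in the gas phase.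

What does the third level say? Its single points yield a barrier in electronic energy above the separated molecules at M06-2X/def2-TZVP//B3LYP-D3(BJ)/def2-SVP in the gas phase that comes to 17.4 kcal/mol. For the two sides of the reaction it has a reaction energy of -44.5 kcal/mol in electronic energy between the separate, relaxed molecules of the two sides at M06-2X/def2-TZVP//B3LYP-D3(BJ)/def2-SVP in the gas phase. Set against the level of the geometries, going from B3LYP-D3(BJ)/def2-SVP to M06-2X/def2-TZVP//B3LYP-D3(BJ)/def2-SVP, in electronic energy in the gas phase, raises the barrier, counted from the separated molecules, by 5.6 kcal/mol.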